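Can you walk me through what happens to the bonds in this step, from the two starting molecules to the products?

Gladly. We start from the drawing alone: `CS(=O)(=O)[C:8](C)=[CH2:9].FC(F)(F)[C:4](=[O:5])[O:2][OH:7]>>CS(=O)(=O)[C@@:8]1(C)[CH2:9][O:7]1.FC(F)(F)[C:4]([OH:5])=[O:2]`. The step drawn here, read from left to right, is an epoxidation of an alkene by a peracid (the Prilezhaev reaction).

Take the left side one molecule at a time. In the alkene, C8 and C9 are joined by the double bond. C8 carries a methyl group and a methylsulfonyl group, while C9 is a bare methylene end. In the peracid, C4 carries the trifluoromethyl group, a double bond to O5 and a single bond to O2. O2 is bonded to O7, and O7 holds H7.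

Now the right side. One product contains a three-membered ring. The atoms of that ring are C8, C9 and O7, and the methyl and methylsulfonyl groups stay on C8. The other product is the acid, with the former H7 on O5 and the trifluoromethyl group on C4.

Read the two sides against each other. O7 leaves the peracid and ends up on both alkene carbons, while H7 moves from O7 to O5. Three bonds form: C9-O7, C8-O7 and H7-O5. Two break: O7-H7 and O7-O2. C9-C8 drops to a single bond, C4-O5 drops to a single bond, and O2-C4 rises to a double bond. The drawing tells us which bonds change. It leaves open where the highest point lies, how high it is, and in what sequence the bonds move.

For the numbers ahead, energies are given in electronic energy at B3LYP-D3(BJ)/def2-SVP in the gas phase, unless something else is named, and a barrier is counted from the complex of the two partners. Bond orders are Wiberg bond orders in the IAO basis.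

Keep your eye on O7 and its contacts to C8, C9, O2 and H7, and on the contact from H7 to O5. At 24% of the stretch of the path in which the bonds change the electronic energy at B3LYP-D3(BJ)/def2-SVP in the gas phase is 14.5 kcal/mol above the complex of the two partners, with C9-O7 at 2.20 Å (bond order 0.20), C8-O7 at 2.22 Å (0.17), H7-O5 at 1.72 Å (0.11), O7-H7 at 1.00 Å (0.75), O7-O2 at 1.70 Å (0.67).

Where does the transition state lie? The transition state comes at 36% of the stretch of the path in which the bonds change, and judged by how far the bond changes have come, the transition state is early. How high is it? The calculation gives a barrier of 15.6 kcal/mol in electronic energy above the complex of the two partners at B3LYP-D3(BJ)/def2-SVP in the gas phase. Beside it stands a barrier of 24.2 kcal/mol in electronic energy above the complex of the two partners at ωB97M-V/def2-TZVP//B3LYP-D3(BJ)/def2-SVP in the gas phase.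

What about the two new bonds to O7 at that point? At the transition state, C9-O7 and C8-O7 are about equally far along. And how does O7-O2 compare with the two bonds to H7 there? O7-O2 is further along than O7-H7 at the transition state, and at the transition state, O7-O2 is further along than H7-O5.

Do the bonds change together or one after the other? Along the path O7-O2 changes before O7-H7, and along the path H7-O5 lags behind C9-O7. Along the path H7-O5 and O7-H7 change together. On the same scale, O7-O2 is half changed at 40% of the stretch of the path in which the bonds change, and H7-O5 is half changed at 86% of that stretch. The path runs in one stage.

Now look again at H7, O5 and O7. At 98% of the stretch of the path in which the bonds change the electronic energy at B3LYP-D3(BJ)/def2-SVP in the gas phase is 33.0 kcal/mol below the complex of the two partners, with C9-O7 at 1.53 Å (bond order 0.88), C8-O7 at 1.59 Å (0.83), H7-O5 at 1.08 Å (0.65), O7-H7 at 1.54 Å (0.20), O7-O2 at 2.33 Å (0.02).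

At 98% of that stretch the path is not yet at its end: the energy there lies 27.3 kcal/mol above the minimum at the product end of the path. The calculation gives a reaction energy of -60.3 kcal/mol in electronic energy between the minima at the two ends of the path at B3LYP-D3(BJ)/def2-SVP in the gas phase.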